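`CC(C)O[C@@H:7]1[CH2:4][CH2:1][C:2]1=O`

Which bonds have to change? Two have to break, C7-C4 and C1-C2, and no bond forms between atoms that were apart. The four-membered ring of `CC(C)O[C@@H:7]1[CH2:4][CH2:1][C:2]1=O` is opened at those two bonds. C7-C2 rises to a double bond, and C4-C1 rises to a double bond. What leaves is `[CH2:4]=[CH2:1]`, carrying C4 and C1. What stays is `CC(C)O[CH:7]=[C:2]=O`, with the isopropoxy group still on C7 and the oxygen still on C2.

A sceptic next asks where the structures come from. The saddle point and the minima on both sides were optimised at B3LYP-D3(BJ)/def2-SVP, and every other level here is a single point on those structures. What, then, has to be known? How high does the saddle point stand above the reactant, what separates the two sides in energy, and does either number change with the level?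

Every barrier needs a zero, and barriers are counted from the reactant at its lowest located minimum; unless something else is named they are given in electronic energy, in the gas phase, at B3LYP-D3(BJ)/def2-SVP. The step faces a barrier of 46.5 kcal/mol in electronic energy above the reactant at its lowest located minimum at B3LYP-D3(BJ)/def2-SVP in the gas phase. Does another level return that number? The first single point gives a barrier of 56.8 kcal/mol in electronic energy above the reactant at its lowest located minimum at ωB97X-D/def2-SVP//B3LYP-D3(BJ)/def2-SVP in the gas phase. The second single point gives a barrier of 52.6 kcal/mol in electronic energy above the reactant at its lowest located minimum at ωB97X-D/6-311+G(d,p)//B3LYP-D3(BJ)/def2-SVP in the gas phase.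

What of the two sides themselves? For the step as a whole, the calculation assigns a reaction energy in electronic energy between the separate, relaxed molecules of the two sides at B3LYP-D3(BJ)/def2-SVP in the gas phase that comes to 39.5 kcal/mol. The first single point assigns a reaction energy in electronic energy between the separate, relaxed molecules of the two sides at ωB97X-D/def2-SVP//B3LYP-D3(BJ)/def2-SVP in the gas phase that comes to 45.8 kcal/mol. The second brings a reaction energy in electronic energy between the separate, relaxed molecules of the two sides at ωB97X-D/6-311+G(d,p)//B3LYP-D3(BJ)/def2-SVP in the gas phase that comes to 40.8 kcal/mol.

What remains open is the size of each gap in the barrier, measured against the geometry's own level. Taking the single points in the same order, in electronic energy in the gas phase, the change from B3LYP-D3(BJ)/def2-SVP to ωB97X-D/def2-SVP//B3LYP-D3(BJ)/def2-SVP raises the barrier, counted from the reactant at its lowest located minimum, by 10.3 kcal/mol. For the other single point, in electronic energy in the gas phase, the change from B3LYP-D3(BJ)/def2-SVP to ωB97X-D/6-311+G(d,p)//B3LYP-D3(BJ)/def2-SVP raises the barrier, counted from the reactant at its lowest located minimum, by 6.1 kcal/mol.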